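Which bonds have to be made and broken in `F[C:3]1(CC2CC2)[N:4]=[N:9]1>>F[C:3]CC1CC1.[N:4]#[N:9]`? As drawn, from left to right, this step is a loss of dinitrogen from a diazirine to a carbene. Two bonds break, C3-N4 and C3-N9, and none forms.

What is the reactant? C3, N4 and N9 make up a three-membered ring, in which N4 and N9 are joined by a double bond and each is bonded to C3. Beyond these two nitrogen neighbours, C3 carries a fluorine atom and a methylene group, and the methylene group bears a cyclopropyl ring. N4 and N9 carry no further substituent.

What is new in the products? There are now two molecules. C3 has two neighbours, the fluorine atom and the methylene carbon, and is the carbene carbon. N4 and N9 form dinitrogen, a separate molecule, their link drawn as a triple bond.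

The two barriers told here count from the reactant at its lowest located minimum; in this class one molecule passes through the saddle point; all at B3LYP-D3(BJ)/def2-SVP in the gas phase, the geometries and harmonic frequencies too. No vibration is ever at rest; what all of them keep at absolute zero is the zero-point energy, and its change enters the barrier.

This step has an electronic barrier of 36.6 kcal/mol; with zero-point energy it stands at 34.3 kcal/mol: a correction of -2.3 kcal/mol.

Four in five corrections among 106 counted steps of this class fall between -2.4 kcal/mol and -1.7 kcal/mol; the median is -2.2 kcal/mol; the step told here lies inside that range.

Taking 2.2 kcal/mol off the electronic barrier of each of these steps gave the one with zero-point energy to within 0.5 kcal/mol in at least four cases in five: the margin to keep. What the median correction gives here, 34.4 kcal/mol, misses the computed 34.3 kcal/mol by 0.1 kcal/mol: inside the margin.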